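`CC(C)/[CH:9]=[S+:1]/[O-:7].CCC[C:2]#[C:3]C`

What has to happen to C9-C3, O7-C2, C9-S1 and C3-C2 in `CC(C)/[CH:9]=[S+:1]/[O-:7].CCC[C:2]#[C:3]C>>CCC[C:2]1=[C:3](C)[C@H:9](C(C)C)[S:1][O:7]1`?

The step drawn here, read from left to right, is a 1,3-dipolar cycloaddition of a sulfine (a thiocarbonyl oxide) to an alkyne.

What are the two partners? The sulfine `CC(C)/[CH:9]=[S+:1]/[O-:7]` is a chain of three atoms: C9, S1 and O7. C9 carries one hydrogen and an isopropyl group and is double-bonded to S1. S1 bears a formal positive charge, and O7, bonded to S1 alone, bears a formal negative charge. The alkyne `C[C:3]#[C:2]CCC` has its triple bond between C2 and C3, with a propyl group on C2 and a methyl group on C3, so its two ends carry different groups.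

Which atoms pair up? C9 bonds to C3, the end with the methyl group, and C9-C3 forms. O7 bonds to C2, the end with the propyl group, and O7-C2 forms. These two new bonds tie both ends of the three-atom chain to the two alkyne carbons.

What happens to the bonds already there? None is cut in the drawing. C9-S1 drops to a single bond. C3-C2 is drawn as a triple bond on the left and a double bond on the right. S1-O7 is drawn as a single bond on both sides of the arrow.

What is new in the product? `CCC[C:2]1=[C:3](C)[C@H:9](C(C)C)[S:1][O:7]1` has a five-membered ring of O7, C2, C3, C9 and S1, and the formal charges are gone. C9 now bears four different substituents and is a stereocentre, drawn in one configuration.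

Electronic energies in the gas phase, barriers from the complex of the two partners; both levels on geometries from B3LYP-D3(BJ)/def2-SVP.

20.7 kcal/mol at B3LYP-D3(BJ)/def2-SVP, 27.2 kcal/mol at ωB97M-V/def2-TZVP: this step's barrier moves by +6.5 kcal/mol between the two.

Of its class 42 steps are computed alike: for them that move has a median of +6.8 kcal/mol, and eight of ten lie between +5.9 kcal/mol and +7.6 kcal/mol: this step lies inside that span.

For a next step of this class computed alike: add the class's median to the barrier at B3LYP-D3(BJ)/def2-SVP and allow for 0.9 kcal/mol: in eight of ten or more of these steps the sum lay that near the barrier at ωB97M-V/def2-TZVP.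

On this step itself 20.7 kcal/mol with the median added gives 27.5 kcal/mol, 0.3 kcal/mol from the 27.2 kcal/mol at ωB97M-V/def2-TZVP: within that allowance; without the median added the miss is 6.5 kcal/mol; this step is itself among the 42 steps counted.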